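The first thought on seeing `C[C:4](C[C:2](=O)[C:1]#N)=[CH2:5]>>C[C:4]1([C:1]#N)C[C:2](=O)[CH2:5]1` would be of a cyano group carried across a one-methylene tether while a ring closes. The drawn structures fix the changes: C2-C1 breaks, C4-C1 and C2-C5 are new bonds, and C4-C5 drops to a single bond. The product `C[C:4]1([C:1]#N)C[C:2](=O)[CH2:5]1` has a four-membered ring made of C2, C5, C4 and the methylene of the tether, with the methyl and cyano groups both on C4.

The forecaster reasoned that a thermal step without a catalyst would have to break a strong carbon-carbon bond to an acyl carbon and the alkene pi bond while closing a four-membered ring. It reasoned that nothing in the tether would offer extra stabilization. The forecaster judged the barrier on those costs. The forecaster reasoned that the product would gain two sigma bonds at the cost of one pi bond and one sigma bond. It concluded that this balance would place the transition state at the centre of the path. The forecaster pictured the migrating carbon between C2 and C4 at similar, stretched distances. It expected the forming C4-C1 bond to be the longer of the two, with the breaking C2-C1 bond a little shorter.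

Now the calculation. Unless something else is named, an energy here is an electronic energy at ωB97M-V/def2-TZVP on geometries from B3LYP-D3(BJ)/def2-SVP in the gas phase, and a barrier is counted from the minimum at the reactant end of the path. Turning to the height of the saddle point, on the geometries optimised at B3LYP-D3(BJ)/def2-SVP, the saddle point's and those of the minima on both sides, the barrier in electronic energy above the minimum at the reactant end of the path in the gas phase comes to 90.3 kcal/mol at B3LYP-D3(BJ)/def2-SVP, 90.7 kcal/mol at M06-2X/def2-TZVP and 88.6 kcal/mol at ωB97M-V/def2-TZVP. The blind forecast of 43.0 kcal/mol for the barrier in electronic energy above the minimum at the reactant end of the path at ωB97M-V/def2-TZVP//B3LYP-D3(BJ)/def2-SVP in the gas phase came out 45.6 kcal/mol too low. Across the step as a whole, the calculation arrives at a reaction energy in electronic energy between the minima at the two ends of the path at ωB97M-V/def2-TZVP//B3LYP-D3(BJ)/def2-SVP in the gas phase that comes to -8.3 kcal/mol.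

The geometry of the saddle point comes next. The optimised structures have C2-C1 at 1.49 Å at the reactant end of the path and C2-C1 at 2.24 Å at the transition state. The forecast of 2.10 Å for C2-C1 came out 0.14 Å too short, which counts as a hit. The new bond to the cyano carbon ends with C4-C1 at 1.46 Å at the product end of the path, and the saddle point has C4-C1 at 2.21 Å at the transition state. The forecast of 2.22 Å for C4-C1 came out 0.01 Å too long, which counts as a hit. The ring closure at C2 ends with C2-C5 at 1.53 Å at the product end of the path, and the saddle point has C2-C5 at 2.04 Å at the transition state. C4-C1 at the transition state, 2.21 Å, is longer than C2-C5, 2.04 Å.

How far has each bond come? By bond order is meant the Wiberg bond order in the IAO basis, by charge the IAO charge, at B3LYP-D3(BJ)/def2-SVP. The computed saddle point carries C2-C5 with a bond order of 0.43 at the transition state and C4-C1 with a bond order of 0.27. Beside these stand C2-C1 with a bond order of 0.23 and C4-C5 with a bond order of 1.36. Among the charges, the calculation pairs a charge of 0.08 e on C1 at the reactant end of the path with a charge of -0.24 e on C1 at the transition state. The carbon that the cyano group leaves has a charge of 0.37 e on C2 at the reactant end of the path and then a charge of 0.46 e on C2 at the transition state.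

Expressed as progress, C2-C5 stands at 43% of its change in bond order, C4-C1 stands at 26% of its change in bond order and C2-C1 stands at 77% of its change in bond order. At the transition state, C2-C1 is further along than C4-C1, and C2-C1 is further along than C2-C5 at the transition state. Along the path the bonds change in one stage. On average the three forming and breaking bonds stand at 49% of their change in bond order at the transition state. The blind forecast that the transition state would be central holds: the transition state is central.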